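What the forecaster could see was the pair of drawn structures, the list of bonds that change, and the method to be used; what it could not see was any energy, any length or any bond order. The reactant is `CC(=O)[CH2:2][O:6][N:9](C)C`, in which the methylene carbon C2 carries an acetyl group on one side and the oxygen O6 on the other, and O6 is bonded to the nitrogen N9 with its two methyl groups. The product is `CC(=O)[CH2:2][N+:9](C)(C)[O-:6]`, where C2 is attached to N9, which is drawn with a formal positive charge, and O6 is drawn with a formal negative charge. Going from one drawing to the other, C2-N9 forms and C2-O6 breaks, while O6 and N9 stay joined on both sides.

The forecaster pictured a shift of C2 between two neighbouring atoms, with the carbon partly bonded to both at once. It reasoned that such a shift would be electronically unfavourable and should cost more than an ordinary polar substitution. The forecaster thought that the carbonyl group next to C2 could take up some negative charge from the migrating carbon, and that this should bring the barrier down somewhat against a plain alkyl migration. The forecaster argued that a product with separated charges would be poorly stabilised without a surrounding medium, and it inferred that the transition state should lie late. For the geometry, the forecaster expected both changing bonds to be stretched beyond ordinary single-bond values, with the breaking one expected to be the slightly longer of the two.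

The geometry comes before the energy. For reference, the optimised minima have C2-O6 at 1.40 Å at the reactant end of the path and C2-N9 at 1.50 Å at the product end of the path. At the saddle point the calculation places C2-N9 at 1.82 Å at the transition state. On this bond, the forecast of 1.98 Å for C2-N9 is 0.16 Å longer than the calculated value. The other contact of the migrating carbon appears as C2-O6 at 1.88 Å. The forecast of 2.05 Å for C2-O6 is 0.17 Å longer than the calculated value.

How far each bond has come is a matter of bond orders, and a convention is needed: charges are IAO charges and bond orders are Wiberg bond orders in the IAO basis, at B3LYP-D3(BJ)/def2-SVP. The optimised saddle point has a C2-N9 bond order of 0.48 at the transition state and a C2-O6 bond order of 0.39. Expressed as progress, C2-N9 has covered 51% of the way to its product bond order, and C2-O6 has covered 64% of the way to its product bond order. In the mean, the two forming and breaking bonds have made 58% of their change in bond order on average. As to where the saddle point lies on the path, the blind forecast that the transition state would be late does not hold: this is a central transition state. The charges can be followed atom by atom from the starting minimum: the computed values are O6 with a charge of -0.32 e at the reactant end of the path and O6 with a charge of -0.58 e at the transition state. For the nitrogen they are N9 with a charge of -0.09 e at the reactant end of the path and N9 with a charge of 0.08 e at the transition state.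

There remains the energy, for which the following applies: the level is ωB97M-V/def2-TZVP//B3LYP-D3(BJ)/def2-SVP in the gas phase and the energies are given in electronic energy, unless something else is named; a barrier is counted from the minimum at the reactant end of the path. Between the two minima the calculation finds a reaction energy of 12.7 kcal/mol in electronic energy between the minima at the two ends of the path at ωB97M-V/def2-TZVP//B3LYP-D3(BJ)/def2-SVP in the gas phase. In addition, the path has a single stage. The climb to the saddle point is a barrier in electronic energy above the minimum at the reactant end of the path at ωB97M-V/def2-TZVP//B3LYP-D3(BJ)/def2-SVP in the gas phase that comes to 72.0 kcal/mol. Regarding this height, the blind forecast of 48.0 kcal/mol for the barrier in electronic energy above the minimum at the reactant end of the path at ωB97M-V/def2-TZVP//B3LYP-D3(BJ)/def2-SVP in the gas phase lies 24.0 kcal/mol under the calculated value.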